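Look at the two reactants as drawn, `[CH3:7][c:9]1[cH:11][cH:2][n:3][nH:8]1` and `[CH3:7][c:9]1[cH:11][c:2](O)[n:3][nH:8]1`. Each is a five-membered ring with two neighbouring nitrogens, N3 and N8. N8 carries H8, and the ring carbon C9 beside it carries the methyl carbon C7 with H7. What has to happen? N8-H8 breaks, C7-H7 breaks, and H7-H8 forms, which releases `[H][H]` and leaves `[CH2:7]=[C:9]1[CH:11]=[CH:2][N:3]=[N:8]1` or `[CH2:7]=[C:9]1[CH:11]=[C:2](O)[N:3]=[N:8]1`. The reacting atoms H8, N8, C9, C7 and H7 make a ring of five atoms at the transition state.

Where is the one change? It is on C2, which bears hydrogen in one member and a hydroxy group in the other. C2 is bonded to N3 and C11. You can see that it holds none of the bonds to H8 or H7, and it is no direct neighbour of N8 or C7.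

What would you expect from that? The forecaster reasoned that a step which undoes the cyclic conjugation should cost much energy and should have a product-like transition state. It reasoned that the barrier would then depend on how well the group on C2 stabilizes the product. The forecaster thought that the oxygen lone pairs would gain only a little in the reactant ring. It expected them to push better into the conjugated system of the product, and mistakenly took this push to run toward the new nitrogen-nitrogen double bond, which is only cross-conjugated with them; the push runs toward C11 and C7. The forecaster expected part of this help to be felt at the transition state, so the hydroxy member should have the easier climb.

Now you need energies, and a convention for them: the level is ωB97M-V/def2-TZVP//B3LYP-D3(BJ)/def2-SVP in the gas phase and the energies are given in electronic energy, unless something else is named; a barrier is counted from the minimum at the reactant end of the path. On the barriers, the blind forecast that the hydroxy member would have the lower barrier does not hold: the barrier in electronic energy above the minimum at the reactant end of the path at ωB97M-V/def2-TZVP//B3LYP-D3(BJ)/def2-SVP in the gas phase for the hydrogen member, 110.7 kcal/mol, and that for the hydroxy member, 111.2 kcal/mol, are about the same. For the step from one member to the other, the barrier in electronic energy above the minimum at the reactant end of the path at ωB97M-V/def2-TZVP//B3LYP-D3(BJ)/def2-SVP in the gas phase of the hydroxy member and that of the hydrogen member lie 0.5 kcal/mol apart, which counts as about the same.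

Where does each step end? The calculation gives that the reaction energy in electronic energy between the minima at the two ends of the path at ωB97M-V/def2-TZVP//B3LYP-D3(BJ)/def2-SVP in the gas phase for the hydroxy member, 61.7 kcal/mol, is lower than that for the hydrogen member, 64.1 kcal/mol.

Next you look at the transition states, and here by bond order is meant the Wiberg bond order in the IAO basis, by charge the IAO charge, at B3LYP-D3(BJ)/def2-SVP. On their position along the path, the transition state is late in both members. How do the two breaking bonds stand in each member? The calculation finds that at the transition state of the hydrogen member, N8-H8 and C7-H7 are about equally far along, and that at the transition state of the hydroxy member, N8-H8 and C7-H7 are about equally far along. For the distances and charges at the reacting atoms, the two members are about the same in the H7-H8 distance, the C7-H7 distance, the N8-H8 distance, the charge on H7, the charge on C7, the charge on N8 and the charge on H8, all at the transition state.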